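`FC(F)(F)[C:3]#[N+:6][S-:5].C/[CH:2]=[N:7]/c1ccccc1`

A trifluoromethyl group sits on C3 of the nitrile sulfide `FC(F)(F)C#[N+][S-]`, the carbon end of its carbon-nitrogen triple bond. The imine `C/[CH:2]=[N:7]/c1ccccc1` carries a methyl group on C2 and a phenyl group on N7, the two ends of its double bond. As drawn, the step reads `FC(F)(F)[C:3]#[N+:6][S-:5].C/[CH:2]=[N:7]/c1ccccc1>>C[C@@H:2]1[S:5][N:6]=[C:3](C(F)(F)F)[N:7]1c1ccccc1`. The step drawn here, read from left to right, is a 1,3-dipolar cycloaddition of a nitrile sulfide to an imine.

The left side holds two separate molecules; the right side holds one, `C[C@@H:2]1[S:5][N:6]=[C:3](C(F)(F)F)[N:7]1c1ccccc1`, with a five-membered ring in it. The nitrile sulfide is drawn with a positive formal charge on N6 and a negative one on S5. The imine is drawn neutral, and the product carries no formal charge on any atom. Two bonds form in this step, each between an atom of one reactant and an atom of the other. C3-N7 forms, joining the carbon that bears the trifluoromethyl group to the nitrogen that bears the phenyl group. S5-C2 forms, joining the negatively charged sulfur of the nitrile sulfide to the carbon that bears the methyl group. No drawn connection between two atoms is lost. N7-C2 drops to a single bond. C3-N6, drawn triple on the reactant side, stands as a double bond on the product side. C2 is a stereocentre in the product, drawn as one configuration; the imine has none.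

A single level serves throughout, B3LYP-D3(BJ)/def2-SVP in the gas phase, for geometries and harmonic frequencies too; each reaction energy is the difference between the separate, relaxed molecules of the two sides: what the product side has, less what the reactant side has; the class is one in which two molecules become one; each species counts as an ideal gas at 1 atm, 298.15 K. This step has an electronic reaction energy of -47.6 kcal/mol; in free energy it stands at -30.4 kcal/mol: a correction of +17.2 kcal/mol. Two molecules end as one, so free motion has turned into vibration: the entropy term alone comes to +14.6 kcal/mol; zero-point energy and thermal enthalpy make up the other +2.6 kcal/mol of the correction. Over 22,021 computed steps of every class in which two molecules become one (up to 28 non-hydrogen atoms), the median of the corrections is +18.1 kcal/mol and four in five fall between +16.1 kcal/mol and +19.7 kcal/mol; without a class to go by, the estimate is the electronic reaction energy plus 18.1 kcal/mol, give or take 2.0 kcal/mol. The margin is too narrow for some kinds of joining, though, whose correction is only about 15 kcal/mol. The 69 steps counted for this class have their median correction at +17.5 kcal/mol, and four in five of the corrections lie between +15.9 kcal/mol and +18.8 kcal/mol; this step lies inside that range. With the class known, add 17.5 kcal/mol to a further step's electronic reaction energy to get the one in free energy, with a margin of 1.6 kcal/mol, as far as that range reaches from the median; it is the correction's spread that the margin measures: how accurate the reaction energy is at this level is another matter. The coarser rule, worked on this step, gives -29.5 kcal/mol where the calculation has -30.4 kcal/mol: 0.9 kcal/mol apart, inside the coarser rule's margin of 2.0 kcal/mol. By the class's rule the estimate is -47.6 kcal/mol plus 17.5 kcal/mol, or -30.1 kcal/mol: a gap of 0.3 kcal/mol to the computed -30.4 kcal/mol, inside that rule's margin of 1.6 kcal/mol; here the class's rule comes nearer.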